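`c1(OC[CH:2]=[CH2:7])[c:1]cc(cc1[N+](=O)[O-])/N=N/[C@@H]1C(N(C(N=C1C)=S)n1c(nc2c(c1=O)cccc2)CCl)=O`

Take C7-C1 and C7-C2 in this reaction: `c1(OC[CH:2]=[CH2:7])[c:1]cc(cc1[N+](=O)[O-])/N=N/[C@@H]1C(N(C(N=C1C)=S)n1c(nc2c(c1=O)cccc2)CCl)=O>>c12c(cccc1)c(=O)n(c(n2)CCl)N1C([C@H](C(C)=NC1=S)/N=N/c1cc(c2[c:1](c1)[CH2:7][CH:2]CO2)[N+]([O-])=O)=O`. C7-C1 is the one new bond, nothing has to break outright, and C7-C2, a double bond in the reactant, becomes a single bond. The reaction is a six-membered ring closure by an aryl radical on an allyl group. Now, what sits around the reacting atoms? In the reactant, C1 is the ring carbon that carries the radical. Its neighbour in the ring bears the oxygen of the allyl group, and the other neighbour of that oxygen-bearing carbon carries the nitro group. From the oxygen, a methylene group joins on to C2, and C2 carries C7, the terminal methylene. In the product, C7 is bonded to C1, C2 carries the radical, and the oxygen and its methylene group belong to the new ring.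

Two things are open for you. How close do C7 and C1 come at the saddle point, and how far has C7-C2 stretched there? Look at the reactant: it has C7-C2 measuring 1.32 Å at the reactant end of the path. The saddle point shows C7-C1 at 2.32 Å in the transition state, beside C7-C2 at 1.35 Å in the transition state. The product has C7-C1 of length 1.51 Å at the product end of the path, beside C7-C2 of length 1.48 Å at the path's end.

Now the energies. Here the zero is the path's first minimum, with gas-phase free energy (298 K and 1 atm, Grimme's treatment of low modes). The origin of the coordinates and energies is the neural network potential OrbMol v2. What is the barrier? The computation gives a barrier of 6.3 kcal/mol. And where does the step finish? It comes out with a -36.4 kcal/mol reaction energy between the two end minima. The path began from a single initial conformer. The potential aims to copy ωB97M-V in def2-TZVPD.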